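Which bonds have to be made and broken to get from the two molecules to the ring in `[CH2:4]=[CH:1][CH:6]=[CH2:3].C[CH:2]=[S:5]>>C[C@@H:2]1[CH2:4][CH:1]=[CH:6][CH2:3][S:5]1`?

The step drawn here, read from left to right, is a hetero-Diels-Alder reaction of a diene with a thiocarbonyl compound.

Two bonds have to be made: C4-C2 joins one methylene end of the diene to the thiocarbonyl carbon, and C3-S5 joins the other methylene end to the sulfur. Nothing on the left comes apart entirely, yet three bonds lose their double character: C4-C1 drops to a single bond, C6-C3 drops to a single bond, and C2-S5 drops to a single bond. C1-C6, the central single bond of the diene, rises to a double bond. The left side holds two molecules, butadiene, `C=CC=C`, and thioacetaldehyde, `C[CH:2]=[S:5]`. The right side holds one, the dihydrothiopyran `C[C@@H:2]1[CH2:4][CH:1]=[CH:6][CH2:3][S:5]1`, a six-membered ring of five carbons and S5. The methyl group on C2 is the one substituent at the reacting atoms, and C2 is a stereocentre in the product, drawn with one configuration.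

Both reaction energies are taken between the separate, relaxed molecules of the two sides, the reactant side's energy being taken off the product side's; energies, geometries and harmonic frequencies alike come from B3LYP-D3(BJ)/def2-SVP, gas phase; throughout this class two molecules become one. The electronic reaction energy of this step, -41.3 kcal/mol, becomes -36.3 kcal/mol with zero-point energy: the correction amounts to +5.0 kcal/mol. Zero-point energy is what vibrations hold even at absolute zero, and the correction is its change from the reactant side to the product side; where two molecules join, part of their translation and rotation turns into new vibrations, which add to the product side's zero-point energy. Over all 30,156 computed steps in which two molecules become one, whatever their class, none larger than 28 non-hydrogen atoms, the median of the corrections is +4.5 kcal/mol and four in five fall between +3.4 kcal/mol and +5.6 kcal/mol; without a class to go by, the rule by the count of molecules gives the estimate: the electronic reaction energy plus 4.5 kcal/mol, with a margin of 1.1 kcal/mol. That margin comes from the classes counted, most of them cycloadditions, and holds less often outside them. In this one class 160 steps are counted: median correction +3.9 kcal/mol, four fifths of them between +3.1 kcal/mol and +4.7 kcal/mol; the step told here stands over that range. For a further step of the class: add 3.9 kcal/mol to its electronic reaction energy to obtain the one with zero-point energy; margin 0.8 kcal/mol, and at least four in five of the counted corrections lie that near the median; such a margin covers the correction alone and says nothing of how accurate either reaction energy is. Here the rule by the count of molecules yields -36.8 kcal/mol and the calculation -36.3 kcal/mol: a gap of 0.5 kcal/mol, inside that rule's margin of 1.1 kcal/mol. The class's rule, worked likewise: -41.3 kcal/mol plus 3.9 kcal/mol gives -37.4 kcal/mol, and that lies 1.1 kcal/mol from the computed -36.3 kcal/mol, outside the class's margin of 0.8 kcal/mol; the nearer estimate is the one by the count of molecules.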